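The forecaster's first look fell on this reaction: `CN1[CH2:1][CH:8]=[C:3](C[Si](C)(C)C)[CH2:7]1>>Cn1[cH:1][cH:8][c:3](C[Si](C)(C)C)[cH:7]1.[H][H]`. The step drawn here, read from left to right, is a loss of dihydrogen from a five-membered ring (a 1,4-elimination across the ring). The forecaster reasoned that H1-C1 and C7-H7 would break in one motion while H1-H7 forms.

I read the ring as drawn. It has five members: the nitrogen with its methyl group, then C1, C8, C3 and C7. C1 carries H1. C7 carries H7. Both of these carbons flank the nitrogen. C8 and C3 share the double bond. C3 also bears the trimethylsilylmethyl group. Now I list the changes and commit to them. H1-H7 forms. H1-C1 breaks. C7-H7 breaks. C1-C8 rises to a double bond. C3-C7 rises to a double bond. C8-C3 drops to a single bond.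

I ask how high the climb should be. The forecaster reasoned that both hydrogens would have to swing toward each other across the ring. That swing should cost energy. The gain from the finished ring should be only partly felt at the top of the climb. The forecaster mistakenly assumed that nothing in the reactant would make either bond to hydrogen unusually weak, when in fact both are weakened by being allylic and α to the nitrogen. The forecaster reasoned from these points to a figure for the barrier.

Next, the two breaking bonds. The forecaster expected both to be stretched past a normal length and still short of broken. The forecaster reasoned that the trimethylsilylmethyl group on C3 would slightly favour loosening C7-H7 over H1-C1. C7-H7 should end up a touch longer than H1-C1. Any such difference should stay mild.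

Last, the look of the transition state. The forecaster judged the step to be roughly thermoneutral to mildly favourable. The forecaster concluded that the transition state would be central.

Now the calculation, with geometry at the start. The two breaking bonds begin with H1-C1 at 1.12 Å at the reactant end of the path and C7-H7 at 1.12 Å. I go to the top of the pass. The optimised structure has H1-C1 at 1.50 Å at the transition state. As for this stretch, the forecast of 1.40 Å for H1-C1 was 0.10 Å too short, which counts as a hit. The other side comes out with C7-H7 at 1.51 Å. The forecast of 1.42 Å for C7-H7 was 0.09 Å too short, which counts as a hit. I set the two side by side: H1-C1 at the transition state, 1.50 Å, and C7-H7, 1.51 Å, are about the same. The bond being made stands with H1-H7 at 1.12 Å at the transition state, on its way to H1-H7 at 0.76 Å at the product end of the path.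

What motion carries the hydrogens over? The calculation locates a single imaginary frequency of 1612i cm-1. H1-H7 makes up 59% of the stretching of the three forming and breaking bonds in the imaginary mode. H1-C1 makes up 21% of the stretching of the three forming and breaking bonds in the imaginary mode. C7-H7 makes up 20% of the stretching of the three forming and breaking bonds in the imaginary mode.

I want a measure of bond change now. Bond orders are Wiberg bond orders in the IAO basis and charges are IAO charges, at B3LYP-D3(BJ)/def2-SVP. The three bonds to hydrogen show a bond order of 0.48 for H1-C1 at the transition state, a bond order of 0.48 for C7-H7 and a bond order of 0.39 for H1-H7. Inside the ring I find a bond order of 1.21 for C1-C8, a bond order of 1.18 for C3-C7 and a bond order of 1.62 for C8-C3.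

I turn to the atoms that part. H1 goes from a charge of 0.09 e on H1 at the reactant end of the path to a charge of -0.03 e on H1 at the transition state. H7 goes from a charge of 0.08 e on H7 at the reactant end of the path to a charge of -0.03 e on H7 at the transition state. Their carbons carry a charge of -0.13 e on C1 at the reactant end of the path and then a charge of -0.09 e on C1 at the transition state, and on the other side a charge of -0.13 e on C7 at the reactant end of the path and then a charge of -0.10 e on C7 at the transition state.

How far has each bond come? H1-H7 has covered 39% of the way to its product bond order. H1-C1 has covered 48% of the way to its product bond order. C7-H7 has covered 48% of the way to its product bond order. On average the three forming and breaking bonds stand at 45% of their change in bond order. The path has a single stage. Taking the shape of the pass, the blind forecast that the transition state would be central holds: this is a central transition state.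

The energy remains. Unless something else is named, an energy here is a free energy (harmonic, 1 M) at ωB97M-V/def2-TZVP on geometries from B3LYP-D3(BJ)/def2-SVP in the gas phase, and a barrier is counted from the reactant at its lowest located minimum. The whole step comes with a reaction energy in free energy (harmonic, 1 M) between the separate, relaxed molecules of the two sides at ωB97M-V/def2-TZVP//B3LYP-D3(BJ)/def2-SVP in the gas phase that comes to -5.9 kcal/mol. Now the climb itself. The barrier in free energy (harmonic, 1 M) above the reactant at its lowest located minimum in the gas phase, always with the saddle point and the minima on both sides as optimised at B3LYP-D3(BJ)/def2-SVP, comes to 41.1 kcal/mol at B3LYP-D3(BJ)/def2-SVP, 45.4 kcal/mol at M06-2X/6-31G(d), 44.2 kcal/mol at M06-2X/def2-TZVP, 45.1 kcal/mol at ωB97X-D/6-311+G(d,p) and 43.4 kcal/mol at ωB97M-V/def2-TZVP. The blind forecast of 44.0 kcal/mol for the barrier in free energy (harmonic, 1 M) above the reactant at its lowest located minimum at ωB97M-V/def2-TZVP//B3LYP-D3(BJ)/def2-SVP in the gas phase was 0.6 kcal/mol too high, which counts as a hit.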